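The reactant `C=C1[C-:4](O)[C@@H:6](O)[N@@H+:9]1C` is a ring of four atoms. Its members are the nitrogen N9, the carbon C6, the carbon C4 and one further carbon that carries a methylene group outside the ring. N9 bears a methyl group and a hydrogen and is drawn with a positive formal charge. C4 bears a hydroxyl group and is drawn with a negative formal charge. C6 stands between these two atoms in the ring and carries a hydroxyl group and a hydrogen. The two formal charges thus sit on atoms that are both bonded to C6.

The product `C=C(/[C:4](O)=[CH:6]\O)[NH:9]C` is an open chain and is drawn free of formal charges. N9 is now a neutral amine nitrogen, still attached to the carbon with the methylene group and still holding its methyl group and its hydrogen. C4 and C6 each keep their hydroxyl group. Comparison of the two drawings gives the bonds that change: N9-C6 breaks, which opens the ring, and C4-C6 rises to a double bond. All reacting atoms belong to the ring of four atoms, and the transition state keeps that shape.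

Three questions are open. How long is the breaking bond at the points along the path, and what bond order remains in it? Where on the path does the transition state lie? How high is the barrier?

Two conventions come before any number. For the bonds, by bond order is meant the Wiberg bond order in the IAO basis, by charge the IAO charge. For the energies, the level is B3LYP-D3(BJ)/def2-SVP in the gas phase and the energies are given in electronic energy, unless something else is named; a barrier is counted from the minimum at the reactant end of the path.

The path is followed from the ring toward the open chain, and the quantity to watch in the molecule is the distance between the ammonium nitrogen and the carbon C6. On the side of the ring, the calculation gives this state of the bond: at 23% of the stretch of the path in which the bonds change the electronic energy at B3LYP-D3(BJ)/def2-SVP in the gas phase is 7.6 kcal/mol above the minimum at the reactant end of the path, with N9-C6 at 1.84 Å (bond order 0.60).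

Where does the energy reach its top? According to the calculation, the transition state comes at 36% of the stretch of the path in which the bonds change. In terms of bond change, judged by how far the bond changes have come, the transition state is central. The marker for the breaking bond itself comes next: N9-C6 is half changed at 42% of the stretch of the path in which the bonds change. As to the shape of the profile, the path has a single stage.

The height of the top is the next question. The calculation gives a barrier of 9.1 kcal/mol in electronic energy above the minimum at the reactant end of the path at B3LYP-D3(BJ)/def2-SVP in the gas phase. A single-point energy on the same geometries gives a barrier of 11.6 kcal/mol in electronic energy above the minimum at the reactant end of the path at ωB97M-V/def2-TZVP//B3LYP-D3(BJ)/def2-SVP in the gas phase.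

What remains to look at is the product end of the path, where the nitrogen and C6 belong to an open chain and the contact between them is the thing to check. There the calculation finds that at 96% of the stretch of the path in which the bonds change the electronic energy at B3LYP-D3(BJ)/def2-SVP in the gas phase is -15.8 kcal/mol above the minimum at the reactant end of the path, with N9-C6 at 2.40 Å (bond order 0.05).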